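Bonds to make and break in `CO[c:9]1[cH:3][cH:2]oc(=O)[cH:5]1.CO[C:1]#[C:7]C>>CO[C:9]1=[CH:3][C@H:2]2OC(=O)[C@@H:5]1[C:1](OC)=[C:7]2C`: C5-C1 and C2-C7 form, and no bond breaks. As drawn, from left to right, this step is a Diels-Alder reaction of a 2-pyrone with an alkyne. The pyrone is a six-membered ring made of one ring oxygen, the lactone carbonyl carbon beside it, and the four carbons C5, C9, C3 and C2 in a row. C5 stands next to the carbonyl carbon, and C2 is bonded to the ring oxygen. C9, between C5 and C3, bears a methoxy group. In the alkyne, C1 bears a methoxy group and C7 a methyl group. The new bond from C5 goes to the methoxy-bearing alkyne carbon, and the new bond from C2 goes to the methyl-bearing one. C5-C9 drops to a single bond, C3-C2 drops to a single bond, C9-C3 rises to a double bond, and C1-C7 drops from a triple to a double bond. The product is a bicycle with C2 and C5 as bridgeheads, joined by three two-atom bridges: the lactone oxygen with the carbonyl carbon, C3 with C9, and C7 with C1. Each bridgehead carries one hydrogen and is a stereocentre as drawn. No structure was relaxed in a solvent model: each such model acts on the gas-phase geometries as they are; one level serves throughout, B3LYP-D3(BJ)/def2-SVP, and the energies are electronic; as its zero a barrier has the separated molecules. The barrier of this step is 22.2 kcal/mol in the gas phase, 24.1 kcal/mol in a conductor-like polarizable continuum model of acetonitrile; that makes a shift of +1.9 kcal/mol. Looking at all 389 counted steps of this class, this change of medium moves the barrier by +1.3 kcal/mol in the median; +0.4 kcal/mol to +2.2 kcal/mol covers eight of ten steps; this step belongs to those counted and lies within that span. When a further step of the class is taken up, the estimate of the barrier in the conductor-like model of acetonitrile is the value in the gas phase plus 1.3 kcal/mol; the margin on that is 0.9 kcal/mol (so far does the span reach from its median); the margin takes up the spread of the shift: how near a continuum model comes to a real solvent is another matter; with 0.9 kcal/mol of margin on 1.3 kcal/mol, eight cases of ten share the sign of the shift, while its size runs from +0.4 kcal/mol to +2.2 kcal/mol. With this step's own numbers the rule reads 22.2 kcal/mol plus 1.3 kcal/mol, or 23.5 kcal/mol, beside 24.1 kcal/mol computed in the conductor-like model of acetonitrile, a distance of 0.6 kcal/mol, inside the margin; had nothing been added, 1.9 kcal/mol would lie between the two.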